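The azide `COC(=O)[N:9]=[N+:1]=[N-:4]` carries an ester group on N9, the nitrogen at one end of its chain of three nitrogens. N1 stands in the middle, and N4 at the other end bears no substituent. The alkyne `CCC[C:3]#[C:6]C` has a propyl group on C3 and a methyl group on C6. The two molecules can meet in two ways, and the paths differ only in which end of the azide reaches which end of the alkyne.

Path 2 is drawn as `COC(=O)[N:9]=[N+:1]=[N-:4].CCC[C:3]#[C:6]C>>CCC[c:3]1[n:9](C(=O)OC)[n:1][n:4][c:6]1C`: N9 joins C3 and N4 joins C6, with the new bonds N9-C3 and N4-C6. Its product, `CCCc1c(C)nnn1C(=O)OC`, has the ester-bearing ring nitrogen bonded to the propyl-bearing ring carbon. Path 1 is drawn as `COC(=O)[N:9]=[N+:1]=[N-:4].CCC[C:3]#[C:6]C>>CCC[c:3]1[n:4][n:1][n:9](C(=O)OC)[c:6]1C`: N9 joins C6 and N4 joins C3, with the new bonds N9-C6 and N4-C3. Its product, `CCCc1nnn(C(=O)OC)c1C`, has the ester-bearing ring nitrogen bonded to the methyl-bearing ring carbon. Either way a ring of five atoms closes, made of three nitrogens and two carbons.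

The forecaster reasoned that propyl and methyl would donate to the triple bond to almost the same degree. It reasoned that the ester group would pick out neither alkyne carbon in any strong way. The forecaster judged that any electronic preference would be tiny. The forecaster argued that the size of the groups should settle the matter. The ester group was thought to be the largest piece of either reactant. The alkyne carbon meeting N9 should push its own substituent toward that ester group as the alkyne bends. Path 1 would bring only the methyl group near the ester group, and the propyl chain would stand beside the bare N4. Path 2 would force the propyl chain toward the ester group at N9. The forecaster expected that path 1 would have the lower barrier.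

Unless something else is named, an energy here is an electronic energy at ωB97M-V/def2-TZVP on geometries from B3LYP-D3(BJ)/def2-SVP in the gas phase and a barrier is counted from the separated molecules. As for the two barriers in the calculation, the blind forecast that path 1 would have the lower barrier does not hold: the barrier in electronic energy above the separated molecules at ωB97M-V/def2-TZVP//B3LYP-D3(BJ)/def2-SVP in the gas phase on path 1, 20.9 kcal/mol, and that on path 2, 21.2 kcal/mol, are about the same. Set side by side, the barrier in electronic energy above the separated molecules at ωB97M-V/def2-TZVP//B3LYP-D3(BJ)/def2-SVP in the gas phase of path 2 and that of path 1 lie 0.3 kcal/mol apart, which counts as about the same. Path 1 and path 2 lie too close to name a winner.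

The next question is how far the new bonds have come at the saddle points. The bond orders are of Wiberg's kind, in the IAO basis, at B3LYP-D3(BJ)/def2-SVP. The transition state is early in both paths. On path 2, N9-C3 has covered 19% of the way to its product bond order at the transition state of path 2, and N4-C6 has covered 24% of the way to its product bond order. The optimised saddle point of path 1 holds its reacting atoms in a ring of five atoms. There, N9-C6 has covered 19% of the way to its product bond order at the transition state of path 1, and N4-C3 has covered 25% of the way to its product bond order. The two paths are about the same in the mean share of their change in bond order that the two forming bonds have made and the synchronicity, all at the transition state.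

Two comparisons remain, one on the products and one on a second set of barriers. For the products, the reaction energy in electronic energy between the separate, relaxed molecules of the two sides at ωB97M-V/def2-TZVP//B3LYP-D3(BJ)/def2-SVP in the gas phase on path 1, -66.7 kcal/mol, and that on path 2, -66.3 kcal/mol, are about the same. For the second set of barriers, the barrier in electronic energy above the separated molecules at B3LYP-D3(BJ)/def2-SVP in the gas phase on path 1, 14.2 kcal/mol, and that on path 2, 14.6 kcal/mol, are about the same.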